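`O=[C:4]=[CH2:5].O=[C:7]=[CH2:6]`

What does a trimethylsilyl group on C6, in place of a hydrogen, do to the step in which two ketene molecules join into a four-membered ring?

Two bonds have to be made, C5-C7 and C4-C6, and no sigma bond has to be broken: in the same step C5-C4 drops to a single bond and C6-C7 drops to a single bond. The trimethylsilyl member is `O=[C:4]=[CH2:5].C[Si](C)(C)[CH:6]=[C:7]=O>>C[Si](C)(C)[C@@H:6]1[C:4](=O)[CH2:5][C:7]1=O`, and the hydrogen member is `O=[C:4]=[CH2:5].O=[C:7]=[CH2:6]>>O=[C:4]1[CH2:5][C:7](=O)[CH2:6]1`. Reading round the ring of either product gives C4, C5, C7 and C6, with an oxygen on C4 and an oxygen on C7. C5 is a methylene carbon in both members, and the partner that supplies C4 and C5, `C=C=O`, is the same molecule in both.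

The one change therefore sits directly on a reacting atom. C6 is the atom at which C4-C6 forms, and it carries the trimethylsilyl group in one member and a hydrogen in the other. C7, the atom at which C5-C7 forms, is its neighbour. Four things are open. Does the group change the height of the barrier, and by how much? Which new bond has come further at each transition state? What charge does C6 carry there? Where does each step end?

The barrier comes next. Unless something else is named, an energy here is an electronic energy at ωB97M-V/def2-TZVP on geometries from B3LYP-D3(BJ)/def2-SVP in the gas phase, and a barrier is counted from the separated molecules. In the calculation, going from the hydrogen member to the trimethylsilyl member raises the barrier in electronic energy above the separated molecules at ωB97M-V/def2-TZVP//B3LYP-D3(BJ)/def2-SVP in the gas phase by 4.1 kcal/mol, from 22.9 kcal/mol to 27.0 kcal/mol.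

Now the two transition states, taken one at a time. The charges are IAO charges and the bond orders are of Wiberg's kind, in the IAO basis, at B3LYP-D3(BJ)/def2-SVP. The bond to ask about at the changed atom is C4-C6, and it is read against its partner bond C5-C7. How do these two bonds stand in each member? The calculation has this for the silyl compound and for the parent: C5-C7 is further along than C4-C6 at the transition state of the trimethylsilyl member, and at the transition state of the hydrogen member, C4-C6 is less advanced than C5-C7. Placed side by side, the two members are about the same in the share of its change in bond order that C5-C7 has made, the share of its change in bond order that C4-C6 has made, the charge on C5, the charge on C4 and the charge on C7, all at the transition state.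

That leaves the atom that carries the group. What charge sits on C6 in each member? The charge on C6 at the transition state of the hydrogen member, -0.50 e, is more positive than that at the transition state of the trimethylsilyl member, -0.62 e.

And where along the path do the two saddle points stand? The transition state is central in both members.

The path ends at the closed four-membered ring with its two carbonyl groups. For that end point, the reaction energy in electronic energy between the separate, relaxed molecules of the two sides at ωB97M-V/def2-TZVP//B3LYP-D3(BJ)/def2-SVP in the gas phase for the trimethylsilyl member, -21.9 kcal/mol, is higher than that for the hydrogen member, -23.2 kcal/mol.

A second pair of barriers comes from the geometry calculations themselves: the barrier in electronic energy above the separated molecules at B3LYP-D3(BJ)/def2-SVP in the gas phase for the hydrogen member, 18.9 kcal/mol, is lower than that for the trimethylsilyl member, 22.2 kcal/mol.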